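`[CH:1]#[N+:9][NH-:8].C[C:6](C1CC1)=[S:4]`

Same in both reactions: the partner `[CH:1]#[N+:9][NH-:8]`, a chain of three atoms, C1, N9 and N8, with a formal plus charge on N9 and a formal minus charge on N8. Same too: the other partner has a carbon-sulfur double bond, C6 to S4, with a methyl group on C6. Drawn with labels, one reaction is `[CH:1]#[N+:9][NH-:8].C[C:6](C1CC1)=[S:4]>>C[C@:6]1(C2CC2)[NH:8][N:9]=[CH:1][S:4]1` and the other is `[CH:1]#[N+:9][NH-:8].C[C:6](C)=[S:4]>>C[C:6]1(C)[NH:8][N:9]=[CH:1][S:4]1`.

Reading the drawings: C1-S4 forms, N8-C6 forms, and S4-C6 drops to a single bond. The chain and the two atoms of the double bond close into a five-membered ring, and in the product C1 and N9 are joined by a double bond.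

What differs is the second group on C6: cyclopropyl in `C[C:6](=[S:4])C1CC1`, methyl in `C[C:6](C)=[S:4]`. The change sits directly on a reacting atom. C6 is one end of the new bond N8-C6.

Open questions: does the barrier differ when this group differs, and in which direction? Convention for these notes: the level is ωB97M-V/def2-TZVP//B3LYP-D3(BJ)/def2-SVP in the gas phase and the energies are given in electronic energy, unless something else is named; a barrier is counted from the separated molecules. For the swap of the group on C6, from the methyl member to the cyclopropyl member the barrier in electronic energy above the separated molecules at ωB97M-V/def2-TZVP//B3LYP-D3(BJ)/def2-SVP in the gas phase goes up by 1.3 kcal/mol, from -0.3 kcal/mol to 1.0 kcal/mol.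

Now the saddle points. By bond order is meant the Wiberg bond order in the IAO basis, at B3LYP-D3(BJ)/def2-SVP. The group stands on C6. The bonds to ask about are N8-C6, at the changed carbon, and then C1-S4, at the other end of the chain. How long is each at the saddle point, and how far has each come? The calculation has lengths of 2.59 Å for C1-S4 and 2.48 Å for N8-C6 at the transition state of the cyclopropyl member, against lengths of 2.62 Å for C1-S4 and 2.51 Å for N8-C6 at the transition state of the methyl member.

Within each reaction, which new bond has come further? At the transition state of the cyclopropyl member, C1-S4 and N8-C6 are about equally far along, and at the transition state of the methyl member, C1-S4 and N8-C6 are about equally far along. Side by side, the two members are about the same in the N8-C6 distance, the share of its change in bond order that C1-S4 has made and the share of its change in bond order that N8-C6 has made, all at the transition state.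

Where on the path do the two saddle points stand? The transition state is early in both members.

Where does the step end? The reaction energy in electronic energy between the separate, relaxed molecules of the two sides at ωB97M-V/def2-TZVP//B3LYP-D3(BJ)/def2-SVP in the gas phase for the methyl member, -66.4 kcal/mol, is lower than that for the cyclopropyl member, -63.2 kcal/mol.

Last entry, the two barriers at the level of the geometries: the barrier in electronic energy above the separated molecules at B3LYP-D3(BJ)/def2-SVP in the gas phase for the cyclopropyl member, -2.2 kcal/mol, is higher than that for the methyl member, -3.4 kcal/mol.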